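In `Cc1cccc([C:7]#[N+:9][S-:2])c1`, the carbon C7 carries an aryl ring with a methyl group on it, N9 stands between C7 and the terminal sulfur S2, and the formal charges are positive on N9 and negative on S2. In the partner `[CH:8]#[C:5]OC`, C5 carries a methoxy group and C8 carries one hydrogen. The reaction as drawn is `Cc1cccc([C:7]#[N+:9][S-:2])c1.CO[C:5]#[CH:8]>>CO[c:5]1[c:7](-c2cccc(C)c2)[n:9][s:2][cH:8]1`. The step drawn here, read from left to right, is a 1,3-dipolar cycloaddition of a nitrile sulfide to an alkyne. C7-C5 and S2-C8 are the two new bonds, so the five atoms C5, C7, N9, S2 and C8 close a five-membered ring. In that ring the methoxy group on C5 stands next to the aryl group on C7, and the hydrogen on C8 stands next to S2. The saddle point and the minima on both sides were optimised at B3LYP-D3(BJ)/def2-SVP, and each other level named here is a single point on those structures. Three questions are open. How high does the saddle point stand above the two separated molecules? What energy lies between the two sides of the reaction? How far do these two numbers differ from one level to another? Unless something else is named, an energy here is an electronic energy at B3LYP-D3(BJ)/def2-SVP in the gas phase, and a barrier is counted from the separated molecules. For the step as drawn, the calculation finds an 8.5 kcal/mol barrier in electronic energy above the separated molecules at B3LYP-D3(BJ)/def2-SVP in the gas phase. Between the two sides lies a reaction energy of -85.4 kcal/mol in electronic energy between the separate, relaxed molecules of the two sides at B3LYP-D3(BJ)/def2-SVP in the gas phase. The next level changes the functional and keeps the basis set. On the same structures, the saddle point carries an 8.3 kcal/mol barrier in electronic energy above the separated molecules at PBE0-D3(BJ)/def2-SVP//B3LYP-D3(BJ)/def2-SVP in the gas phase. For the two sides, the computed value is a reaction energy of -95.6 kcal/mol in electronic energy between the separate, relaxed molecules of the two sides at PBE0-D3(BJ)/def2-SVP//B3LYP-D3(BJ)/def2-SVP in the gas phase. Going from B3LYP-D3(BJ)/def2-SVP to PBE0-D3(BJ)/def2-SVP//B3LYP-D3(BJ)/def2-SVP, in electronic energy in the gas phase, moves the barrier, counted from the separated molecules, by 0.2 kcal/mol, which counts as about the same. The remaining level changes both the functional and the basis set. Its single point on the saddle point yields a 15.0 kcal/mol barrier in electronic energy above the separated molecules at M06-2X/def2-TZVP//B3LYP-D3(BJ)/def2-SVP in the gas phase. The two sides then stand at a reaction energy of -84.4 kcal/mol in electronic energy between the separate, relaxed molecules of the two sides at M06-2X/def2-TZVP//B3LYP-D3(BJ)/def2-SVP in the gas phase. Going from B3LYP-D3(BJ)/def2-SVP to M06-2X/def2-TZVP//B3LYP-D3(BJ)/def2-SVP, in electronic energy in the gas phase, raises the barrier, counted from the separated molecules, by 6.5 kcal/mol.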